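Which groups sit on the reacting atoms in `N#CC[C:5]#[N+:6][S-:1].CO[C:3]1=[CH:7]CCC1=O>>CO[C@:3]12C(=O)CC[C@H:7]1[C:5](CC#N)=[N:6][S:1]2`? In `N#CC[C:5]#[N+:6][S-:1]` a cyanomethyl group stands on C5. C5 is joined by a triple bond to N6, which bears a formal positive charge, and N6 carries S1, which bears a formal negative charge. The reacting end of this molecule is thus a chain of three atoms, with S1 at one end and C5 at the other. A methylene links C5 to the cyano group.

What stands around the double bond of the other reactant? `CO[C:3]1=[CH:7]CCC1=O` is a five-membered ring with a ketone and a methoxy group. C3 bears the methoxy group and is bonded to the carbonyl carbon. C7, at the other end of the double bond, bears one hydrogen and is bonded to a ring methylene. Two methylene groups lie between C7 and the carbonyl carbon.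

Which atoms join? The ends of the chain are S1 and C5, and the ends of the double bond are C3 and C7. In the product as drawn, C5 is bonded to C7 and S1 to C3. Two bonds form in the same step: C5-C7 and S1-C3. C5-N6 drops to a double bond, and C7-C3 drops to a single bond. N6 stays bonded to S1, and no bond breaks.

What does the product look like? `CO[C@@:3]12[S:1][N:6]=[C:5](CC#N)[C@@H:7]1CCC2=O` holds two five-membered rings that share one carbon-carbon bond. One ring is the carbon ring of the ketone. The other runs through S1, N6, C5, C7 and C3. C3 now carries the methoxy group, S1, the carbonyl carbon and C7. C7 carries its hydrogen, C5, C3 and the ring methylene. C5 keeps the cyanomethyl group, whose cyano group stands intact, as does the ketone.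

Each number in a solvent rests on single points at the gas-phase geometries, in electronic energy at B3LYP-D3(BJ)/def2-SVP, and is set against the gas phase; the barrier is counted from the complex of the two partners; up to 0.5 kcal/mol counts as about the same. The calculation gives this step a barrier of 8.1 kcal/mol in the gas phase.

In acetonitrile the conductor-like model leaves the barrier unchanged to the tenth of a kcal/mol and SMD raises it by 0.3 kcal/mol: both count as about the same as in the gas phase. In toluene the conductor-like model leaves the barrier unchanged to the tenth of a kcal/mol and SMD raises it by 0.5 kcal/mol: both count as about the same as in the gas phase. Between the two solvents in the conductor-like model the barrier differs by 0.0 kcal/mol, which counts as about the same.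

By charge is meant the IAO charge. As drawn, S1, N6 and C5 are the sulfur, nitrogen and carbon of the three-atom chain, and C3 and C7 are the two carbons of the ring double bond; at them C5-C7 and S1-C3 form, C5-N6 drops to a double bond and C7-C3 drops to a single bond. Signs aside, the labelled atoms bear about as much charge at the transition state as at the reactant end of the path. In every 100 steps computed alike whose labelled atoms bear about as much charge, signs aside, at the transition state, acetonitrile in the conductor-like model lowers the barrier in 48, raises it in 17 and leaves it about the same in 35: this step belongs to the 35 with about the same barrier; in SMD acetonitrile leaves this step's barrier about the same.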